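The question is which bonds change, and between which atoms, in the step `COC(=O)[C@:7]12[C@@H](C3CC3)C[C@H:8]([CH:5]=[CH:2]1)[O:6][C:1]2=O>>COC(=O)[C:7]1=[CH:2][CH:5]=[CH:8]C[C@@H]1C1CC1.O=[C:1]=[O:6]`.

C7 carries the methyl ester group and is bonded to three further carbons: C1, the carbonyl carbon of the lactone; C2, one end of the ring alkene; and a ring carbon that bears one hydrogen and a cyclopropyl group. C8 carries one hydrogen and is bonded to O6, the ring oxygen of the lactone; to C5, the other end of the alkene; and to a methylene carbon, the neighbour of the cyclopropyl-bearing carbon.

The step drawn here, read from left to right, is a retro-Diels-Alder loss of carbon dioxide from the bicyclic adduct of a 2-pyrone and an alkene.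

C7 and C8 are the bridgeheads of the reactant, and three bridges of two atoms each join them: C2 with C5, C1 with O6, and the cyclopropyl-bearing carbon with the methylene carbon. Two bonds break, C7-C1 and C8-O6. C1 and O6 leave as carbon dioxide, and O6-C1 rises to a double bond. In the six-membered carbon ring, C7-C2 rises to a double bond, C5-C8 rises to a double bond, and C2-C5 drops to a single bond. The ring product is a cyclohexadiene whose diene runs along C7, C2, C5 and C8, with the methyl ester group on C7 and the cyclopropyl-bearing carbon bonded to C7.

One level serves throughout, B3LYP-D3(BJ)/def2-SVP, and the energies are electronic; every barrier is taken from the reactant at its lowest located minimum; the structures are the gas-phase ones throughout, and a solvent model is laid on them in single-point calculations. In a conductor-like polarizable continuum model of acetonitrile this step's barrier is 28.5 kcal/mol; in the SMD (solvation model based on density) continuum model of acetonitrile it is 28.7 kcal/mol, and the shift is +0.2 kcal/mol. With 400 steps of this class counted, this change of model moves the barrier by +0.3 kcal/mol in the median; +0.1 kcal/mol to +0.4 kcal/mol covers eight of ten steps; this step, itself counted, lies within that span. For a further step that belongs to this class, to get the barrier in the SMD model of acetonitrile, add 0.3 kcal/mol to the one in the conductor-like model of acetonitrile, plus or minus 0.2 kcal/mol (so far does the span reach from its median); the margin speaks of the shift alone and leaves open whether either model is right; with 0.2 kcal/mol of margin on 0.3 kcal/mol, eight cases of ten share the sign of the shift, while its size runs from +0.1 kcal/mol to +0.4 kcal/mol. Carried out on this step, the rule gives 28.5 kcal/mol plus 0.3 kcal/mol, that is 28.8 kcal/mol; computed in the SMD model of acetonitrile, the barrier is 28.7 kcal/mol; the gap, 0.1 kcal/mol, lies inside the margin; the barrier in the conductor-like model of acetonitrile, left as it is, lies 0.2 kcal/mol from the value computed in the SMD model of acetonitrile.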